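Start with the groups in `CC[CH:1]=[C:3]=O.CC(C)[C:4](C)=[C:2]=O>>CC[C@H:1]1[C:3](=O)[C@:4](C)(C(C)C)[C:2]1=O`. As drawn, from left to right, this step is a [2+2] cycloaddition of two ketenes to a cyclobutane-1,3-dione. In the first partner, `CC[CH:1]=[C:3]=O`, C1 carries an ethyl group and one hydrogen, and C3 is the ketene carbon that holds the oxygen. In the second partner, `CC(C)[C:4](C)=[C:2]=O`, C4 carries a methyl group and an isopropyl group and has no hydrogen at all, and C2 is the ketene carbon with its oxygen. The product, `CC[C@H:1]1[C:3](=O)[C@:4](C)(C(C)C)[C:2]1=O`, is a ring of four carbons. Two new bonds form, C1-C2 and C3-C4. C1-C3 drops to a single bond, and C4-C2 drops to a single bond. C2 and C3 keep their oxygens as ring ketones, and the ethyl group on C1 and the methyl and isopropyl groups on C4 stay where they were.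

The saddle point between these two sides and the minima on both sides were optimised at B3LYP-D3(BJ)/def2-SVP, and every other level here is a single point on those geometries. The drawing gives me no energy, so I have questions. How high is the barrier? How much does that number shift from one level to the next? And what does the ring closure give back?

Unless something else is named, an energy here is an electronic energy at B3LYP-D3(BJ)/def2-SVP in the gas phase, and a barrier is counted from the separated molecules.

Take the correction term on its own first: at B3LYP-D3(BJ)/def2-SVP, in electronic energy, the D3(BJ) dispersion term lowers the barrier, counted from the separated molecules, by 7.8 kcal/mol. Next comes a change of functional on the same basis set: set against B3LYP-D3(BJ)/def2-SVP, PBE0-D3(BJ)/def2-SVP//B3LYP-D3(BJ)/def2-SVP lowers the barrier, counted from the separated molecules, by 3.3 kcal/mol, both in electronic energy in the gas phase. Then comes the level with a new basis set as well: set against B3LYP-D3(BJ)/def2-SVP, M06-2X/def2-TZVP//B3LYP-D3(BJ)/def2-SVP raises the barrier, counted from the separated molecules, by 5.5 kcal/mol, both in electronic energy in the gas phase.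

What are the barriers themselves? The starting point is a barrier in electronic energy above the separated molecules at B3LYP-D3(BJ)/def2-SVP in the gas phase that comes to 16.9 kcal/mol. With the correction term left off, the calculation has a barrier in electronic energy above the separated molecules at B3LYP/def2-SVP//B3LYP-D3(BJ)/def2-SVP in the gas phase that comes to 24.7 kcal/mol. The change of functional brings a barrier in electronic energy above the separated molecules at PBE0-D3(BJ)/def2-SVP//B3LYP-D3(BJ)/def2-SVP in the gas phase that comes to 13.6 kcal/mol. The new basis set comes with a barrier in electronic energy above the separated molecules at M06-2X/def2-TZVP//B3LYP-D3(BJ)/def2-SVP in the gas phase that comes to 22.4 kcal/mol.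

Now the energy of the whole step, from the two ketenes to the ring. The geometry's own level gives a reaction energy in electronic energy between the separate, relaxed molecules of the two sides at B3LYP-D3(BJ)/def2-SVP in the gas phase that comes to -32.7 kcal/mol. With the correction term left off, the step shows a reaction energy in electronic energy between the separate, relaxed molecules of the two sides at B3LYP/def2-SVP//B3LYP-D3(BJ)/def2-SVP in the gas phase that comes to -24.8 kcal/mol. The change of functional brings a reaction energy in electronic energy between the separate, relaxed molecules of the two sides at PBE0-D3(BJ)/def2-SVP//B3LYP-D3(BJ)/def2-SVP in the gas phase that comes to -40.4 kcal/mol. The list closes with a reaction energy in electronic energy between the separate, relaxed molecules of the two sides at M06-2X/def2-TZVP//B3LYP-D3(BJ)/def2-SVP in the gas phase that comes to -28.0 kcal/mol.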